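What sits on the reacting atoms? The reaction as drawn is `COC(=O)[C:6]#[N+:4][N-:5]C.FC(F)(F)C[C:9]#[CH:7]>>COC(=O)[c:6]1[n:4][n:5](C)[cH:7][c:9]1CC(F)(F)F`. C6 carries the ester group and is triply bonded to N4, which bears the formal positive charge. N5 carries the formal negative charge and a methyl group. The other partner is a terminal alkyne: C7 carries a hydrogen, and C9 carries the trifluoroethyl group.

Which bonds must form? The new bonds are C6-C9 and N5-C7. They close a ring of five atoms, C6, N4, N5, C7 and C9, and the ester group on C6 ends up beside the trifluoroethyl group on C9.

The step drawn here, read from left to right, is a 1,3-dipolar cycloaddition of a nitrile imine to an alkyne.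

What would one expect of the barrier? The forecaster reasoned that the ester group would lower the empty orbital of the dipole. It thought that C6 would become the more electrophilic end and would carry the large orbital coefficient. The forecaster assumed that the trifluoroethyl group would make the alkyne somewhat electron poor. With both partners drawn toward electron deficiency, the orbital match should be less than ideal. The forecaster argued that the ester and the trifluoroethyl group side by side would carry some penalty. The barrier was thus expected to lie somewhat above that of an unsubstituted pair.

And the reaction energy? The forecaster reasoned that two pi bonds would become two sigma bonds. It expected an exothermic step, with the high-energy dipole giving way to an aromatic ring.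

How high is the saddle point? Unless the sentence names something else, read every energy as electronic energy at ωB97M-V/def2-TZVP on geometries from B3LYP-D3(BJ)/def2-SVP in the gas phase and every barrier as measured from the complex of the two partners. The calculation finds a barrier of 14.0 kcal/mol above the complex of the two partners, in electronic energy at ωB97M-V/def2-TZVP//B3LYP-D3(BJ)/def2-SVP in the gas phase. The blind forecast of 15.0 kcal/mol for the barrier in electronic energy above the complex of the two partners at ωB97M-V/def2-TZVP//B3LYP-D3(BJ)/def2-SVP in the gas phase was 1.0 kcal/mol too high, which counts as a hit.

What do the other kinds of energy make of the same saddle point? Zero-point energy gives a barrier of 13.7 kcal/mol above the complex of the two partners, in electronic energy with zero-point energy at ωB97M-V/def2-TZVP//B3LYP-D3(BJ)/def2-SVP in the gas phase. Enthalpy brings a barrier of 13.0 kcal/mol above the complex of the two partners, in enthalpy at ωB97M-V/def2-TZVP//B3LYP-D3(BJ)/def2-SVP in the gas phase. Free energy brings a barrier of 15.3 kcal/mol above the complex of the two partners, in free energy (harmonic, 1 atm) at ωB97M-V/def2-TZVP//B3LYP-D3(BJ)/def2-SVP in the gas phase. Going from electronic energy to free energy (harmonic, 1 atm) at B3LYP-D3(BJ)/def2-SVP in the gas phase raises the barrier, counted from the complex of the two partners, by 1.3 kcal/mol.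

The treatment of low modes after Grimme gives each vibration an entropy between that of a harmonic oscillator and that of a free rotor, closer to the rotor the softer the vibration, while zero-point energy and enthalpy stay harmonic. This treatment yields a barrier of 14.5 kcal/mol above the complex of the two partners, in free energy (low modes after Grimme, 1 atm) at ωB97M-V/def2-TZVP//B3LYP-D3(BJ)/def2-SVP in the gas phase.

What does the standard state do? The harmonic treatment gives a barrier of 15.3 kcal/mol above the complex of the two partners, in free energy (harmonic, 1 M) at ωB97M-V/def2-TZVP//B3LYP-D3(BJ)/def2-SVP in the gas phase. The treatment of low modes gives a barrier of 14.5 kcal/mol above the complex of the two partners, in free energy (low modes after Grimme, 1 M) at ωB97M-V/def2-TZVP//B3LYP-D3(BJ)/def2-SVP in the gas phase.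

Where does the step lead? The path ends with a -110.9 kcal/mol reaction energy between the minima at the two ends of the path, in electronic energy at ωB97M-V/def2-TZVP//B3LYP-D3(BJ)/def2-SVP in the gas phase. The same path shows a -106.5 kcal/mol reaction energy between the minima at the two ends of the path, in electronic energy at B3LYP-D3(BJ)/def2-SVP in the gas phase. The blind forecast of -77.0 kcal/mol for the reaction energy in electronic energy between the minima at the two ends of the path at ωB97M-V/def2-TZVP//B3LYP-D3(BJ)/def2-SVP in the gas phase was 33.9 kcal/mol too high.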